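How do these two molecules end up as one four-membered ring?

Which of the two new bonds has come further by the time the system crosses the top of the climb? Start from the drawing, with the labels on the reacting atoms: `O=[C:8]=[C:3](F)F.C[C:6]#[C:7]c1ccoc1>>C[C:6]1=[C:7](c2ccoc2)[C:8](=O)[C:3]1(F)F`. The step drawn here, read from left to right, is a [2+2] cycloaddition of a ketene with an alkyne to a cyclobutenone. Partner A is `O=[C:8]=[C:3](F)F`, which bears C3 and C8, and partner B is `C[C:6]#[C:7]c1ccoc1`, which bears C6 and C7.

Now read the structures atom by atom. C3 carries two fluorines and is double-bonded to C8, and C8 also carries the oxygen. In the other molecule a triple bond joins C6, which carries a methyl group, to C7, which carries the furan ring. Two bonds form, C3-C6 and C8-C7. C3-C8 drops to a single bond, and C7-C6 ends as a double bond.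

That leaves several open questions. Do the two new bonds grow at one pace? Does one partner hand electrons to the other, and which one? How high is the pass, and where does the step end?

Go to the saddle point first. The optimised structure has 2.74 Å for C3-C6 and 1.92 Å for C8-C7 at the transition state. The ring in the product has C3-C6 measuring 1.52 Å at the product end of the path and C8-C7 measuring 1.49 Å.

To follow each bond's progress we need a definition: by bond order is meant the Wiberg bond order in the IAO basis, by charge the IAO charge, at B3LYP-D3(BJ)/def2-SVP. C3-C6 has made 8% of its change in bond order at the transition state, and C8-C7 has made 37% of its change in bond order. Along the path C3-C6 lags behind C8-C7. The path runs in one stage, and the saddle point is early.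

Which way do the electrons go? Partner B has given up 0.27 e of charge at the transition state, and partner A has taken up 0.27 e of charge at the transition state. On the orbital side, the gap from the HOMO of partner B to the LUMO of partner A at B3LYP-D3(BJ)/def2-SVP, 3.3 eV, is smaller than the gap from the HOMO of partner A to the LUMO of partner B at B3LYP-D3(BJ)/def2-SVP, 6.3 eV.

How high is the pass? Here the level is ωB97M-V/def2-TZVP//B3LYP-D3(BJ)/def2-SVP in the gas phase, energies are told in electronic energy with zero-point energy and a barrier is measured from the separated molecules, save where something else is named. The calculation gives a 5.8 kcal/mol barrier at ωB97M-V/def2-TZVP//B3LYP-D3(BJ)/def2-SVP in the gas phase, in electronic energy with zero-point energy, above the separated molecules. The step ends with a -72.8 kcal/mol reaction energy at ωB97M-V/def2-TZVP//B3LYP-D3(BJ)/def2-SVP in the gas phase, in electronic energy with zero-point energy, between the separate, relaxed molecules of the two sides.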